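`C(N(C[CH:2]=[CH2:9])c1[c:1]c(ccc1NCc1cn(nn1)Cc1ccc(cc1)OC)Br)(c1/c(oc2c(cccc2)c1)=N/[H])=O`

What does it take to join C1 to C9 in `C(N(C[CH:2]=[CH2:9])c1[c:1]c(ccc1NCc1cn(nn1)Cc1ccc(cc1)OC)Br)(c1/c(oc2c(cccc2)c1)=N/[H])=O>>O=C(N1c2[c:1](c(ccc2NCc2cn(Cc3ccc(OC)cc3)nn2)Br)[CH2:9][CH:2]C1)c1/c(oc2c(cccc2)c1)=N/[H]`?

In kind, the step is a six-membered ring closure by an aryl radical on an allyl group.

Which bonds change? One bond forms, C9-C1, and nothing breaks as drawn. C9-C2 is a double bond in the reactant and becomes a single bond in the product. The unpaired electron sits on C1 in the reactant and on C2 in the product.

Which groups stand next to the reacting atoms? C1 belongs to the benzene ring, flanked on one side by the carbon that bears bromine and on the other by the carbon that bears the amide nitrogen. That nitrogen also holds the allyl group through its methylene carbon, which is bonded to C2. C9 is a terminal methylene carbon that carries two hydrogens.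

What is the length of the double bond in the reactant? The computed structure shows C9-C2 measuring 1.32 Å at the start of the path.

How close do C9 and C1 come at the transition state, and how long is C9-C2 there? The saddle point shows C9-C1 measuring 2.37 Å in the transition structure, alongside C9-C2 at 1.34 Å at the saddle point.

And the same two bonds in the product? The computation finds C9-C1 measuring 1.51 Å in the path's last minimum and C9-C2 at 1.49 Å at the product end.

How high is the climb to that saddle point? For the energies, the zero is the reactant-side minimum, in gas-phase electronic energy. The origin of both geometries and energies is OrbMol v2 (a neural network potential). The step has a barrier of 5.4 kcal/mol. The path began from a single initial conformer.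

Where does the product lie? This step comes out with a reaction energy that comes to -37.3 kcal/mol between the minima at either end. The potential approximates ωB97M-V/def2-TZVPD.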